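`c1cc[c:1]([O:6]/[CH:3]=[N:2]/C2CCC2)cc1>>c1cc[c:1]([N:2](C2CCC2)[CH:3]=[O:6])cc1`

`Fc1ccccc1/[N:2]=[CH:3]/[O:6][c:1]1ccccc1>>Fc1ccccc1[N:2]([CH:3]=[O:6])[c:1]1ccccc1`

The pair shown is made of two reactions of a single class: each time, from left to right as drawn, a Chapman rearrangement.

The single change between the two structures is on N2: the cyclobutyl member has a cyclobutyl ring there, where the 2-fluorophenyl member has a 2-fluorophenyl ring. On the left-hand side of each reaction, a phenyl ring carries O6 at its ring carbon C1. O6 is joined to C3, a carbon with one hydrogen on it, and C3 is double-bonded to N2. On the right-hand side, N2 has three carbon neighbours: C1 of the phenyl ring, C3, and the ring that differs between the members. C3 and O6 now make up a formyl group. The bond that the right-hand side has and the left-hand side lacks is C1-N2, which forms. C1-O6 breaks. Between O6 and N2, O6-C3 rises to a double bond and C3-N2 drops to a single bond. The changed group stands directly on N2 on both sides of both reactions, so it is on an atom whose bonds change. In the cyclobutyl member, a saturated four-membered ring is joined to N2 through one of its ring carbons. In the 2-fluorophenyl member, a benzene ring is joined to N2 through one ring carbon, and the fluorine stands on the ring carbon next to that one, off the atoms whose bonds change.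

A difference of 1.0 kcal/mol or less is too close to call; above that, the lower reaction energy is the more negative or less positive one; the four numbers rest on the structures optimised at B3LYP-D3(BJ)/def2-SVP, on which the harmonic frequencies are computed at the same level; both reaction energies are defined alike: the difference between the reactant and the product, each at its lowest located minimum, with the left-hand side subtracted; what is compared throughout is the reaction energy at B3LYP-D3(BJ)/def2-SVP in the gas phase; free energy is meant at 298.15 K, with each molecule as an ideal gas at 1 atm.

The reaction energies in electronic energy are -19.9 kcal/mol (the cyclobutyl member) and -17.3 kcal/mol (the 2-fluorophenyl member); the difference comes to 2.6 kcal/mol, and the lower value belongs to the cyclobutyl member.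

For the reaction energy in free energy the calculation returns -18.4 kcal/mol for the cyclobutyl member and -15.5 kcal/mol for the 2-fluorophenyl member; the difference comes to 2.9 kcal/mol, and the lower value belongs to the cyclobutyl member.

The difference, the 2-fluorophenyl member's reaction energy less the cyclobutyl member's, is itself a reaction energy: that of a formal exchange, the 2-fluorophenyl member's reaction run forwards and the cyclobutyl member's run backwards.

The cyclobutyl member's reaction energy shifts by +1.5 kcal/mol between electronic energy and free energy; the 2-fluorophenyl member's shifts by +1.8 kcal/mol; that takes the difference from +2.6 kcal/mol to +2.9 kcal/mol: a change of 0.3 kcal/mol.

Within the class (178 counted pairs from 132 reactions), signs aside, the median is 1.0 kcal/mol for a reaction energy's shift and 0.5 kcal/mol for a difference's change, and 0.9 kcal/mol bounds the change in eight pairs out of ten; 67 pairs can be ranked in electronic energy, and in free energy the ranking is unchanged in 55, reversed in none and lost, as too close, in 12; this pair is one of the pairs counted for the class.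

For one more pair from the class, the difference in electronic energy serves as the estimate in free energy, to within 0.9 kcal/mol eight times out of ten; the ranking is kept in 55 of 67 ranked pairs; for a single reaction energy the median shift is 1.0 kcal/mol: at least twice a difference's 0.5 kcal/mol; the 0.9 kcal/mol reflects how the differences scatter, not how accurate the harmonic treatment is.

This pair: a change of 0.3 kcal/mol in the difference, within the 0.9 kcal/mol that covers eight pairs in ten; and the cyclobutyl member keeps the lower reaction energy from electronic energy to free energy.

How often such an estimate holds was counted on some computed cases of the class; for further cases it may hold less often.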